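Let us put on the board what the forecaster could see, and what it could not. It saw the structures, the bonds that change, the level and the medium. It saw no number of the calculation: no geometry of the saddle point, no bond order, no energy. We draw the step as it met it: `CC(=O)[C:5]1=[C:2](C)[CH2:1][S@@:6](=O)[O:9][CH2:8]1>>CC(=O)[C:5]([C:2](C)=[CH2:1])=[CH2:8].O=[S:6]=[O:9]`. As drawn, from left to right, this step is a retro-hetero-Diels-Alder loss of sulfur dioxide from a sultine to a diene.

We read the drawing together. The ring of `CC(=O)[C:5]1=[C:2](C)[CH2:1][S@@:6](=O)[O:9][CH2:8]1` has six atoms, and going round it we meet C1, C2, C5, C8, O9 and S6. C2 carries a methyl group and C5 an acetyl group. S6 carries a second oxygen besides O9. Two bonds break, C1-S6 and C8-O9. C2-C5 drops to a single bond, while C1-C2, C5-C8 and O9-S6 each rise to a double bond. What remains on the right of the arrow is the diene `C=C(C)C(=C)C(C)=O` and sulfur dioxide, `O=S=O`.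

Now we follow the forecaster through the drawing. The forecaster reasoned that C1-S6 would be long, weak and polarizable, with C1 in an allylic position. The forecaster expected that bond to be far along at the transition state. The forecaster judged that C8-O9 would be shorter and stronger, and that it should stretch less. The forecaster reasoned that the acetyl group on C5 and the methyl group on C2 would conjugate with the developing diene, but was mistaken about the methyl group, which is saturated and can only hyperconjugate. The forecaster thought that the acetyl group in particular would stabilise the emerging pi system. The forecaster concluded that these substituents would help the step along. The forecaster judged the reaction to be close to thermoneutral and the bonds to be only partly broken. The forecaster concluded that the transition state would stand centrally between reactant and product.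

Now we turn to the calculation and take one question at a time. How far has the carbon-sulfur bond stretched? The optimised structures have a C1-S6 distance of 1.90 Å at the reactant end of the path and a C1-S6 distance of 2.36 Å at the transition state. The forecast of 2.45 Å for C1-S6 came out 0.09 Å too long, which counts as a hit.

And the carbon-oxygen bond? For that bond the computed path has a C8-O9 distance of 1.45 Å at the reactant end of the path and a C8-O9 distance of 1.96 Å at the transition state. The forecast of 2.02 Å for C8-O9 came out 0.06 Å too long, which counts as a hit.

Lengths tell us where the atoms stand, and we also want to know what the bonds themselves are doing. By bond order is meant the Wiberg bond order in the IAO basis, by charge the IAO charge, at B3LYP-D3(BJ)/def2-SVP. We begin with the two bonds that break, at the saddle point. The bond order of C1-S6 at the transition state, 0.37, and that of C8-O9, 0.40, are about the same. The carbon skeleton between them shows a C1-C2 bond order of 1.43 at the transition state, a C5-C8 bond order of 1.39 and a C2-C5 bond order of 1.30. At the sulfur end of the ring we have an O9-S6 bond order of 1.12.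

Let us also set each atom's charge beside its own starting value. The calculation assigns a charge of -0.56 e on O9 at the reactant end of the path and a charge of -0.67 e on O9 at the transition state. Next to that stand a charge of -0.07 e on C8 at the reactant end of the path and a charge of -0.11 e on C8 at the transition state. The sulfur atom shows a charge of 1.25 e on S6 at the reactant end of the path and a charge of 1.26 e on S6 at the transition state, and its carbon neighbour shows a charge of -0.41 e on C1 at the reactant end of the path and a charge of -0.35 e on C1 at the transition state.

How far has each breaking bond come? C1-S6 has covered 57% of the way to its product bond order, and C8-O9 has covered 57% of the way to its product bond order. At the transition state, C8-O9 and C1-S6 are about equally far along. Where does that leave the saddle point between the two ends? The blind forecast that the transition state would be central holds: the saddle point is central. The path has a single stage.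

The energy is the one thing still missing from the board. Energies are given in electronic energy at ωB97M-V/def2-TZVP//B3LYP-D3(BJ)/def2-SVP in the gas phase and a barrier is counted from the minimum at the reactant end of the path, unless something else is named. The transition state computed for this step is the exo one; the endo one lies lower in energy. The two ends of the path are separated by a 3.5 kcal/mol reaction energy at ωB97M-V/def2-TZVP//B3LYP-D3(BJ)/def2-SVP in the gas phase, in electronic energy, between the minima at the two ends of the path. The climb itself comes out as a barrier of 23.2 kcal/mol at ωB97M-V/def2-TZVP//B3LYP-D3(BJ)/def2-SVP in the gas phase, in electronic energy, above the minimum at the reactant end of the path. The blind forecast of 26.0 kcal/mol for the barrier in electronic energy above the minimum at the reactant end of the path at ωB97M-V/def2-TZVP//B3LYP-D3(BJ)/def2-SVP in the gas phase came out 2.8 kcal/mol too high.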